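`CO[C:4]1=[C:8](Cl)[CH2:6][S:1](=O)(=O)[CH2:9]1`

The ring as drawn has five members: S1, C6, C8, C4 and C9. S1 carries two oxygens as a sulfonyl group and is bonded to the two methylene carbons, C6 and C9. C8 bears the chlorine and C4 bears the methoxy group, and these two carbons share the double bond of the ring. C6 is bonded to C8, and C9 is bonded to C4.

What does the step do to these atoms? The reaction as drawn is `CO[C:4]1=[C:8](Cl)[CH2:6][S:1](=O)(=O)[CH2:9]1>>CO[C:4]([C:8](Cl)=[CH2:6])=[CH2:9].O=[S:1]=O`. C6-S1 breaks and C9-S1 breaks, and the sulfur leaves the carbon skeleton with its two oxygens. C6-C8 rises to a double bond, C4-C9 rises to a double bond, and C8-C4 drops to a single bond. As drawn, from left to right, this step is a cheletropic loss of sulfur dioxide from a 3-sulfolene to a diene.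

At which level was this path located? The saddle point and the minima on both sides were optimised at B3LYP-D3(BJ)/def2-SVP. Barriers are counted from the reactant at its lowest located minimum; unless something else is named they are given in electronic energy, in the gas phase, at B3LYP-D3(BJ)/def2-SVP.

Three further levels are single points on those same structures. How far does the barrier differ at each of them? Start with the level whose name differs from the geometry's own in both the dispersion term and the basis set. Set against B3LYP-D3(BJ)/def2-SVP, B3LYP/6-31G(d)//B3LYP-D3(BJ)/def2-SVP raises the barrier, counted from the reactant at its lowest located minimum, by 1.4 kcal/mol, both in electronic energy in the gas phase. The next level keeps the method of the geometry and changes the basis set. Set against B3LYP-D3(BJ)/def2-SVP, B3LYP-D3(BJ)/def2-TZVP//B3LYP-D3(BJ)/def2-SVP raises the barrier, counted from the reactant at its lowest located minimum, by 4.7 kcal/mol, both in electronic energy in the gas phase. The last level keeps that basis set and changes the functional. Set against B3LYP-D3(BJ)/def2-SVP, ωB97M-V/def2-TZVP//B3LYP-D3(BJ)/def2-SVP raises the barrier, counted from the reactant at its lowest located minimum, by 13.0 kcal/mol, both in electronic energy in the gas phase.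

How high, then, is the saddle point at each level, taken in the same sequence? The geometry's own level places the step at a barrier of 19.2 kcal/mol in electronic energy above the reactant at its lowest located minimum at B3LYP-D3(BJ)/def2-SVP in the gas phase. The first single point gives a barrier of 20.6 kcal/mol in electronic energy above the reactant at its lowest located minimum at B3LYP/6-31G(d)//B3LYP-D3(BJ)/def2-SVP in the gas phase. The second gives a barrier of 23.8 kcal/mol in electronic energy above the reactant at its lowest located minimum at B3LYP-D3(BJ)/def2-TZVP//B3LYP-D3(BJ)/def2-SVP in the gas phase. The third gives a barrier of 32.1 kcal/mol in electronic energy above the reactant at its lowest located minimum at ωB97M-V/def2-TZVP//B3LYP-D3(BJ)/def2-SVP in the gas phase.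

What remains is the gap between the ring on one side and the diene with sulfur dioxide on the other. The geometry's own level has a reaction energy in electronic energy between the separate, relaxed molecules of the two sides at B3LYP-D3(BJ)/def2-SVP in the gas phase that comes to 2.8 kcal/mol. The first single point has a reaction energy in electronic energy between the separate, relaxed molecules of the two sides at B3LYP/6-31G(d)//B3LYP-D3(BJ)/def2-SVP in the gas phase that comes to 0.6 kcal/mol. The second has a reaction energy in electronic energy between the separate, relaxed molecules of the two sides at B3LYP-D3(BJ)/def2-TZVP//B3LYP-D3(BJ)/def2-SVP in the gas phase that comes to 8.6 kcal/mol. The third has a reaction energy in electronic energy between the separate, relaxed molecules of the two sides at ωB97M-V/def2-TZVP//B3LYP-D3(BJ)/def2-SVP in the gas phase that comes to 12.2 kcal/mol.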